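Two furans differ in one group and meet the same aldehyde, `[O:5]=[CH:9]C1CC1`. The furan `CS[c:7]1[cH:2][cH:1][cH:3]o1` carries a methylthio group on C7, and the furan `CO[c:7]1[cH:2][cH:1][cH:3]o1` carries a methoxy group on that atom. In both reactions the bonds C3-C9 and C7-O5 form. The group that varies stands on C7, an atom that gains a bond, while C3, the other furan carbon that gains one, carries a hydrogen. Everything else, the cyclopropyl ring on C9 included, is the same in both members.

From the structures, the forecaster reasoned that the question would reduce to which group would activate the furan better. It thought that the compact oxygen lone pair would conjugate more strongly into the ring than the diffuse sulfur lone pair. It expected this to concentrate density at C3. It reasoned that oxygen would also stabilize the cationic character developing at C7. It thought that the polarizability of sulfur would offset part of this. The forecaster expected the methoxy furan to have the lower barrier, and it guessed a figure for the gap.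

Unless something else is named, an energy here is an electronic energy at ωB97M-V/def2-TZVP on geometries from B3LYP-D3(BJ)/def2-SVP in the gas phase, and a barrier is counted from the separated molecules. Concerning the order of the two members, the blind forecast that the methoxy member would have the lower barrier holds: the barrier in electronic energy above the separated molecules at ωB97M-V/def2-TZVP//B3LYP-D3(BJ)/def2-SVP in the gas phase for the methylthio member, 24.1 kcal/mol, is higher than that for the methoxy member, 18.2 kcal/mol. The blind forecast of 2.0 kcal/mol for the gap by which the methoxy member would lie below the other, both barriers taken in electronic energy above the separated molecules at ωB97M-V/def2-TZVP//B3LYP-D3(BJ)/def2-SVP in the gas phase, came out 3.9 kcal/mol too small. In the calculation, the barrier in electronic energy above the separated molecules at ωB97M-V/def2-TZVP//B3LYP-D3(BJ)/def2-SVP in the gas phase of the methylthio member lies 5.9 kcal/mol above that of the methoxy member.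

Both paths are endo, and the reacting atoms form a ring of six atoms in each. Bond orders are Wiberg bond orders in the IAO basis and charges are IAO charges, at B3LYP-D3(BJ)/def2-SVP. The group stands on C7, and the bond to ask about then is C7-O5. The comparison for each member is with C3-C9. At the transition state of the methylthio member, C7-O5 is less advanced than C3-C9. At the transition state of the methoxy member, C3-C9 is further along than C7-O5. For the pair of new bonds, the mean share of their change in bond order that the two forming bonds have made at the transition state of the methylthio member, 54%, is larger than that at the transition state of the methoxy member, 48%. On the position along the path, the transition state is central in both members.

The atom that bears the group comes next, and at that atom the charge on C7 at the transition state of the methoxy member, 0.49 e, is more positive than that at the transition state of the methylthio member, 0.18 e. The aldehyde oxygen carries -0.53 e on O5 at the transition state of the methylthio member, against -0.55 e on O5 at the transition state of the methoxy member. The two members are about the same in the charge on C3, the charge on C9 and the synchronicity, all at the transition state. Where the step ends, the reaction energy in electronic energy between the separate, relaxed molecules of the two sides at ωB97M-V/def2-TZVP//B3LYP-D3(BJ)/def2-SVP in the gas phase for the methoxy member, -2.7 kcal/mol, is lower than that for the methylthio member, 4.0 kcal/mol. For a second look at the two barriers, the barrier in electronic energy above the separated molecules at B3LYP-D3(BJ)/def2-SVP in the gas phase for the methoxy member, 16.8 kcal/mol, is lower than that for the methylthio member, 22.4 kcal/mol.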